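Take the drawing `CC(C)(C)/[C:3](C)=[S+:8]/[O-:6].FC(F)(F)[C:4]#[CH:7]>>CC(C)(C)[C@@:3]1(C)[S:8][O:6][C:4](C(F)(F)F)=[CH:7]1`: the sulfine carbon C3 carries a tert-butyl group and a methyl group, S8 next to it bears the formal positive charge and O6 the formal negative one; on the alkyne, C4 carries a trifluoromethyl group and C7 a hydrogen. The step drawn here, read from left to right, is a 1,3-dipolar cycloaddition of a sulfine (a thiocarbonyl oxide) to an alkyne. This sulfine has two forms, and this step starts from the one with the larger group on carbon across from the oxygen; its barrier and reaction energy count from that form alone. C3 is double-bonded to S8, and a triple bond joins C4 to C7. Two bonds form: C3-C7 joins the sulfine carbon to the alkyne carbon with the hydrogen, and O6-C4 joins the sulfine oxygen to the alkyne carbon with the trifluoromethyl group. C3-S8 drops to a single bond, and C7-C4 drops to a double bond. The product carries no formal charge on S8 or O6, and it holds a five-membered ring of C3, S8, O6, C4 and C7. C3 is drawn as a stereocentre with four different neighbours: the tert-butyl group, the methyl group, S8 and C7. The geometries are those optimised in the gas phase, and a solvent model enters by single-point energies on them; every barrier here is an electronic energy at B3LYP-D3(BJ)/def2-SVP; the zero of every barrier is the separated molecules. From the gas phase to a conductor-like polarizable continuum model of acetonitrile this step's barrier goes from 12.3 kcal/mol to 13.9 kcal/mol: a change of +1.6 kcal/mol. With 695 steps of this class counted, the median shift of the barrier is +3.1 kcal/mol; eight of ten lie between +1.5 kcal/mol and +4.2 kcal/mol; this step, itself counted, lies within that span. With a further step of the class in view, to get the barrier in the conductor-like model of acetonitrile, add 3.1 kcal/mol to the one in the gas phase; the margin that goes with the estimate is 1.6 kcal/mol, the span's greatest distance from the median; the margin takes up the spread of the shift: how near a continuum model comes to a real solvent is another matter; the margin of this class is larger than half of its median shift (1.6 kcal/mol against 3.1 kcal/mol): in eight of ten counted steps the barrier shifts the same way, by +1.5 kcal/mol at one end and +4.2 kcal/mol at the other. Carried out on this step, the rule gives 12.3 kcal/mol plus 3.1 kcal/mol, that is 15.4 kcal/mol; the barrier computed in the conductor-like model of acetonitrile is 13.9 kcal/mol, a distance of 1.5 kcal/mol, inside the margin; had nothing been added, 1.6 kcal/mol would lie between the two. Oxidised sulfur needs a larger basis than def2-SVP. B3LYP-D3(BJ)/def2-SVP puts this step's gas-phase barrier too low: on the same geometries ωB97M-V/def2-TZVP gives 21.9 kcal/mol.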